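The diene `F/[CH:9]=[CH:6]/[CH:5]=[CH2:1]` carries a fluorine on its terminal carbon C9, and its other terminus, C1, is an unsubstituted methylene end. The inner carbons C5 and C6 bear only hydrogen. The dienophile `C/[CH:8]=[CH:3]/C=O` has a methyl group on C8 and a formyl group on C3, one substituent at each end of its double bond. Either end of the diene can meet either end of the dienophile, and there are two ways of joining them. In the ortho joining, drawn as `F/[CH:9]=[CH:6]/[CH:5]=[CH2:1].C/[CH:8]=[CH:3]/C=O>>C[C@@H:8]1[CH2:1][CH:5]=[CH:6][C@H:9](F)[C@H:3]1C=O`, C1 bonds to C8 and C9 bonds to C3, which puts the fluorine-bearing carbon next to the formyl-bearing carbon. In the meta joining, drawn as `F/[CH:9]=[CH:6]/[CH:5]=[CH2:1].C/[CH:8]=[CH:3]/C=O>>C[C@H:8]1[C@H:9](F)[CH:6]=[CH:5][CH2:1][C@@H:3]1C=O`, C1 bonds to C3 and C9 bonds to C8, which puts the fluorine-bearing carbon next to the methyl-bearing carbon. Both joinings close a six-membered ring. In either one, C1-C5 and C6-C9 drop to a single bond, C5-C6 rises to a double bond, and the double bond of the dienophile drops to a single bond. Each joining comes in two forms named after the formyl group: in the endo form it points towards the diene's two inner carbons, in the exo form away from them. That makes four paths, each with its own product: `C[C@@H]1CC=C[C@H](F)[C@H]1C=O` for exo ortho, `C[C@H]1CC=C[C@H](F)[C@@H]1C=O` for endo ortho, `C[C@H]1[C@H](F)C=CC[C@@H]1C=O` for endo meta and `C[C@H]1[C@@H](F)C=CC[C@@H]1C=O` for exo meta.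

From these structures the forecaster reasoned that fluorine on C9 would act as a lone-pair donor and build up reactive character at C1. The formyl group was expected to pull density out of the double bond and leave C8 as the most electron-poor carbon. The best match would then join C1 with C8 and C9 with C3, the ortho joining. The meta joining should pair the polarised ends in the wrong sense and be less well stabilised. The forecaster expected that the endo form would gain overlap between the carbonyl carbon and the diene, while the exo form would lose it. That advantage should appear in both joinings. The forecaster expected that the barriers would rise in the order endo ortho, exo ortho, endo meta, exo meta.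

Here the level is ωB97M-V/def2-TZVP//B3LYP-D3(BJ)/def2-SVP in the gas phase, energies are told in electronic energy and a barrier is measured from the separated molecules, save where something else is named. The blind forecast that the barriers would rise in the order the endo ortho path, the exo ortho path, the endo meta path and the exo meta path stays open: the calculation does not settle it: in rising order of the barrier in electronic energy above the separated molecules at ωB97M-V/def2-TZVP//B3LYP-D3(BJ)/def2-SVP in the gas phase: the exo meta path, 18.7 kcal/mol, and the endo ortho path, 18.8 kcal/mol, and the exo ortho path, 18.9 kcal/mol, and the endo meta path, 19.1 kcal/mol, about the same.

The paths can now be followed one by one to their transition states, each a ring of six reacting atoms with the formyl group s-cis. The bond orders are of Wiberg's kind, in the IAO basis, at B3LYP-D3(BJ)/def2-SVP. Start with the ortho joining, whose optimised structure has 2.05 Å for C1-C8 and 2.51 Å for C9-C3 at the transition state of the exo ortho path. On average the two forming bonds stand at 35% of their change in bond order, and C1-C8 is further along than C9-C3 at the transition state of the exo ortho path. Turning to the endo form of this joining, C1-C8 at the transition state of the endo ortho path, 2.06 Å, is shorter than C9-C3, 2.51 Å. On average the two forming bonds stand at 35% of their change in bond order at the transition state of the endo ortho path, and C1-C8 is further along than C9-C3 at the transition state of the endo ortho path.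

In the meta joining the new bonds are C1-C3 and C9-C8. Its endo form has 2.42 Å for C1-C3 and 2.10 Å for C9-C8 at the transition state of the endo meta path. On average the two forming bonds stand at 35% of their change in bond order, and at the transition state of the endo meta path, C9-C8 is further along than C1-C3. For the exo form, C1-C3 at the transition state of the exo meta path, 2.44 Å, is longer than C9-C8, 2.07 Å. On average the two forming bonds stand at 36% of their change in bond order at the transition state of the exo meta path, and C9-C8 is further along than C1-C3 at the transition state of the exo meta path. The transition state is early in all four paths.

With the geometries in hand, the energies return. The four barriers span a range of 0.4 kcal/mol between the lowest and the highest value of the barrier in electronic energy above the separated molecules at ωB97M-V/def2-TZVP//B3LYP-D3(BJ)/def2-SVP in the gas phase in the series. Each of the other paths can be set against the exo meta path. The barrier in electronic energy above the separated molecules at ωB97M-V/def2-TZVP//B3LYP-D3(BJ)/def2-SVP in the gas phase of the endo ortho path and that of the exo meta path lie 0.1 kcal/mol apart, which counts as about the same. The barrier in electronic energy above the separated molecules at ωB97M-V/def2-TZVP//B3LYP-D3(BJ)/def2-SVP in the gas phase of the exo ortho path and that of the exo meta path lie 0.2 kcal/mol apart, which counts as about the same. The barrier in electronic energy above the separated molecules at ωB97M-V/def2-TZVP//B3LYP-D3(BJ)/def2-SVP in the gas phase of the endo meta path and that of the exo meta path lie 0.4 kcal/mol apart, which counts as about the same. The exo meta path and the endo ortho path lie too close to name a winner.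

What sets the transition states apart? One measure is the synchronicity of the two new bonds. In rising order of the synchronicity at the transition state: the endo ortho path, 0.64, and the exo ortho path, 0.68, about the same; the endo meta path, 0.78, and the exo meta path, 0.78, about the same.

The products give a further comparison. The exo ortho path comes to a reaction energy on the exo ortho path of -42.5 kcal/mol in electronic energy between the separate, relaxed molecules of the two sides at ωB97M-V/def2-TZVP//B3LYP-D3(BJ)/def2-SVP in the gas phase. The endo ortho path shows a reaction energy on the endo ortho path of -42.5 kcal/mol in electronic energy between the separate, relaxed molecules of the two sides at ωB97M-V/def2-TZVP//B3LYP-D3(BJ)/def2-SVP in the gas phase. For the endo meta path the calculation has a reaction energy on the endo meta path of -44.0 kcal/mol in electronic energy between the separate, relaxed molecules of the two sides at ωB97M-V/def2-TZVP//B3LYP-D3(BJ)/def2-SVP in the gas phase. The exo meta path ends at a reaction energy on the exo meta path of -43.2 kcal/mol in electronic energy between the separate, relaxed molecules of the two sides at ωB97M-V/def2-TZVP//B3LYP-D3(BJ)/def2-SVP in the gas phase.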